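Which bonds change in the step `N#CC1CCC[C:6](=[O+:2][O-:5])[CH2:7]CC1>>N#C[C@H]1CCC/[C:6]([O:2][OH:5])=[CH:7]\CC1`, and what barrier does the calculation give for it? H7-O5 has to form and H7-C7 has to break. As drawn, from left to right, this step is a 1,4-shift of a hydrogen from the syn alkyl group of a carbonyl oxide to its end oxygen. Hydrogen shifts across the eight-membered ring were not computed, so the 1,4-shift is not shown to be the fastest path of this carbonyl oxide. The reactant `N#CC1CCC[C:6](=[O+:2][O-:5])[CH2:7]CC1` is a carbocycle with eight ring atoms. C6 is the ring carbon that carries the carbonyl oxide unit: it is doubly bound to O2, which bears the formal positive charge, and O2 is singly bound to the end oxygen O5, which bears the formal negative charge. C7 is a ring methylene next to C6 and carries H7 and one further hydrogen. The ring carbon with the cyano group stands opposite C6, with three ring carbons between them on either side. C6-O2 drops to a single bond and C7-C6 rises to a double bond. In the product `N#C[C@@H]1CC/[CH:7]=[C:6](/[O:2][OH:5])CCC1`, C6 bears a hydroperoxy group, with O5 now carrying the former H7, and both formal charges are gone. C7 bears one hydrogen, and the new double bond lies in the ring. On geometries from B3LYP-D3(BJ)/def2-SVP throughout: electronic energies in the gas phase, with barriers from the reactant at its lowest located minimum. From B3LYP-D3(BJ)/def2-SVP to B3LYP-D3(BJ)/def2-TZVP this step's barrier goes from 14.4 kcal/mol to 16.1 kcal/mol: by +1.7 kcal/mol. Computed alike, 63 steps of its class show a median move of +1.4 kcal/mol; eight of ten moves range from +0.6 kcal/mol to +1.8 kcal/mol: this step lies inside that span. On a next step computed alike the B3LYP-D3(BJ)/def2-SVP barrier and the class's median together estimate the barrier that B3LYP-D3(BJ)/def2-TZVP would give, allowance 0.8 kcal/mol: in eight of ten cases or more a counted step stayed within the allowance. The bare distance between this step's two barriers is 1.7 kcal/mol; once the median is added the distance is 0.3 kcal/mol (the sum: 15.8 kcal/mol): within the allowance. This step is not among the 63 steps counted.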